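As drawn in `[CH:1]#[N+:4][S-:3].COC(=O)[C:8](SC)=[CH2:7]>>COC(=O)[C@:8]1(SC)[S:3][N:4]=[CH:1][CH2:7]1`, C8 of the alkene carries a methylthio group and a methyl ester group, and its neighbour C7 is an unsubstituted methylene end. The other partner, `[CH:1]#[N+:4][S-:3]`, is a nitrile sulfide, a chain of three atoms: C1 bears a single hydrogen and is triple-bonded to N4, N4 carries a formal positive charge, and S3 at the other end carries a formal negative charge. The chain thus presents two termini, C1 and S3, to the two alkene carbons, C7 and C8, and the structures of the partners alone allow two pairings. Which end meets which carbon? In the product `COC(=O)[C@@:8]1(SC)[CH2:7][CH:1]=[N:4][S:3]1`, C1 is bonded to C7 and S3 is bonded to C8. C1-C7 and S3-C8 form in the same step, so this is a dipolar cycloaddition that closes a five-membered ring of C8, S3, N4, C1 and C7. Sulfur ends up on the carbon that already bears the methylthio group and the ester. The four neighbours of C8 in the product are S3, the methylthio sulfur, the ester carbon and C7, and C8 is a stereocentre there. C7 stays a methylene group, now between C8 and C1, and C1 keeps its hydrogen. C1-N4, triple in the reactant, is a double bond in the product, and C7-C8 drops to a single bond. The formal charges on N4 and S3 are gone, and the product is drawn neutral at every atom. The nitrogen-sulfur bond stays a single bond, no bond breaks, and both substituents on C8 stand outside the ring. Each number in a solvent rests on single points at the gas-phase geometries, in electronic energy at B3LYP-D3(BJ)/def2-SVP, and is set against the gas phase; the barrier is counted from the complex of the two partners; up to 0.5 kcal/mol counts as about the same. In the calculation, this cycloaddition has a barrier of 8.4 kcal/mol in the gas phase. Acetonitrile lowers the barrier by 0.5 kcal/mol in the conductor-like model and lowers it by 1.1 kcal/mol in SMD: the first counts as about the same as in the gas phase. Toluene lowers the barrier by 0.2 kcal/mol in the conductor-like model and lowers it by 0.6 kcal/mol in SMD: the first counts as about the same as in the gas phase. Acetonitrile and toluene leave the barrier about where the other does, 0.3 kcal/mol apart, both in the conductor-like model. By charge is meant the IAO charge. The labelled atoms are C1, N4 and S3 of the nitrile sulfide and C7 and C8 of the alkene: at them C1-C7 and S3-C8 form, C1-N4 goes from a triple to a double bond, and C7-C8 drops to a single bond. Signs aside, the labelled atoms bear about as much charge at the transition state as at the reactant end of the path. Take 100 steps computed alike whose labelled atoms bear about as much charge, signs aside, at the transition state: acetonitrile in the conductor-like model lowers the barrier in 47 of them, leaves it about the same in 35 and raises it in 18; this step is among the 35 with about the same barrier; in SMD acetonitrile lowers this step's barrier.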